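How high is the barrier for this step? Turn to the drawing: `[Pd:2]<-1(<-[CH2:1]=[CH2:4]1)([Br:5])([c:6]1sc(NC(N2CCN(CC2)c2cc(C)c(cn2)C#N)=O)nc1)<-[C:3]1N(c2c(C)cc(cc2C)C)C=CN1c1c(C)cc(C)cc1C>>[Pd:2]<-12(<-[C:3]3N(c4c(C)cc(cc4C)C)C=CN3c3c(C)cc(cc3C)C)(<-[cH]3nc(s[c:6]13[CH2:4][CH2:1]2)NC(N1CCN(CC1)c1cc(C)c(C#N)cn1)=O)[Br:5]`. The step is the shift of an aryl carbon from palladium to a bound alkene. What sits on the metal? In the starting complex Pd2 bears a dimesityl imidazolylidene carbene and bromide. Beside them you find the thiazole ring, bonded through C6, and the ethene unit of C1 and C4, held side-on. The thiazole ring bears a urea arm that ends in a cyanopyridine. Energies and structures were computed with the neural network potential OrbMol v2. What moves? As drawn, C6-C4 forms, Pd2-C4 breaks and Pd2-C6 loosens. This is one step of the cycle, from a complex taken as already formed. On Pd2, C6 lies opposite Br5 at the start and C1 opposite C3 at the end, and no rearranged form was examined. At the start the alkene already lies in the plane of the other ligands, and the cost of turning it from an upright form is not counted. The ring that moved stays on Pd2 at the end, side-on through C6 and its neighbour.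

The forecaster saw the structures, the type of step, the method and a remark on the start, but no number. The forecaster reasoned that bromide left the Pd2-C6 bond short and strong at the start, while the strongly donating carbene left the alkene only loosely held, and it expected a direct migration with no preliminary motion. It judged the electron-rich thiazole ring a good migrating group, its pi system able to lean toward C4 on the way. It weighed against this an uncharged metal whose pull on the alkene was weakened by bromide donation, and it settled on a moderately high barrier. It expected the mesityl flanks to add some strain at the start, partly relieved by insertion, with little effect at the saddle point. It pictured a fairly early to middling saddle point, reasoning that the aryl carbon kept contact with the metal while migrating. For the end, it reasoned that a new metal-alkyl bond at C1 and a carbon-carbon sigma bond replaced the alkene pi bond, and it judged the side-on contact from the thiazole weak and the chelate strained, which limited the energy released.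

OrbMol v2 approximates ωB97M-V/def2-TZVPD, and a small network trained at that level on similar steps corrected the electronic energies. What did the calculation find? Values are gas-phase electronic energy, counted from the starting form. The step passes through a saddle point 18.9 kcal/mol above the start. One starting conformer lies behind the barrier. The guess of 19.0 kcal/mol for the barrier was 0.1 kcal/mol too high. The second minimum sits 1.6 kcal/mol below the first. For the end minus the start the guess was -13.0 kcal/mol, 11.4 kcal/mol too low. Read from the second minimum, this step has a barrier of 20.5 kcal/mol for the way back.

What does the saddle point look like? C6-C4 measures 1.95 Å at the transition state, against 2.74 Å before the step and 1.51 Å after the step. The guess for C6-C4 in the transition state, 2.00 Å, lay 0.05 Å too long. Turn to the alkene. C1-C4 is 1.43 Å at the saddle point, against 1.35 Å before the step and 1.52 Å after the step. Pd2-C4 goes from 2.35 Å before the step to 2.44 Å in the transition state and to 2.66 Å after the step. At the transition state Pd2-C1 is 2.09 Å, after the step 2.03 Å. The angle C6-Pd2-C1 is 110° before the step and 83° at the saddle. Now take the ligands that stay. Pd2-C3 runs from 2.01 Å through 2.08 Å at the transition state to 2.16 Å. Before the step Pd2-Br5 is 2.53 Å, at the transition state 2.48 Å, after the step 2.46 Å. Last comes the aryl carbon on the metal. Pd2-C6 is 2.02 Å before the step and 2.09 Å in the transition state, and the guess for Pd2-C6 in the transition structure, 2.08 Å, turned out 0.01 Å too short.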